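Take the bonds that have to be made and broken in `C/[N:7]=[N+:4](\C)[N-:2]c1ccccc1.CO[C:3]#[CH:9]>>CO[C:3]1=[CH:9][N:7](C)[N:4](C)[N:2]1c1ccccc1`. Two new bonds form, N7-C9 and N2-C3, and none is drawn as breaking outright. N7-N4, a double bond on the left, drops to a single bond in the product. C9-C3 is a triple bond on the left and a double bond on the right. What do the ends look like? N2 carries the phenyl ring and a formal minus charge, N4 carries a methyl group and a formal plus charge, and N7 carries the other methyl group. On the partner, C3 bears the methoxy group and C9 bears its hydrogen. As drawn, from left to right, this step is a 1,3-dipolar cycloaddition of an azimine to an alkyne.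

The saddle point and the minima on both sides were optimised at B3LYP-D3(BJ)/def2-SVP, and at that saddle point the reacting atoms form a ring of five atoms. Every other level you meet today is a single point on those geometries. So how high is the barrier, and how far does the number differ from level to level? What follows is electronic energy at B3LYP-D3(BJ)/def2-SVP in the gas phase wherever nothing else is named, with each barrier counted from the separated molecules.

The calculation finds a barrier of 7.6 kcal/mol in electronic energy above the separated molecules at B3LYP-D3(BJ)/def2-SVP in the gas phase. Now exchange the basis set alone, and you have a barrier of 13.1 kcal/mol in electronic energy above the separated molecules at B3LYP-D3(BJ)/def2-TZVP//B3LYP-D3(BJ)/def2-SVP in the gas phase. What about another functional on that basis set? It brings a barrier of 11.6 kcal/mol in electronic energy above the separated molecules at PBE0-D3(BJ)/def2-TZVP//B3LYP-D3(BJ)/def2-SVP in the gas phase. The last level in our series has a barrier of 13.3 kcal/mol in electronic energy above the separated molecules at ωB97M-V/def2-TZVP//B3LYP-D3(BJ)/def2-SVP in the gas phase.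

Now the two ends of the step: what separates the molecules on the left from the product? The geometry's own level carries a -73.6 kcal/mol reaction energy in electronic energy between the separate, relaxed molecules of the two sides at B3LYP-D3(BJ)/def2-SVP in the gas phase. Next in the series stands a -63.4 kcal/mol reaction energy in electronic energy between the separate, relaxed molecules of the two sides at B3LYP-D3(BJ)/def2-TZVP//B3LYP-D3(BJ)/def2-SVP in the gas phase. Then comes a -73.0 kcal/mol reaction energy in electronic energy between the separate, relaxed molecules of the two sides at PBE0-D3(BJ)/def2-TZVP//B3LYP-D3(BJ)/def2-SVP in the gas phase. The series closes with a -74.0 kcal/mol reaction energy in electronic energy between the separate, relaxed molecules of the two sides at ωB97M-V/def2-TZVP//B3LYP-D3(BJ)/def2-SVP in the gas phase.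

Back to the barrier: how large is each shift against the geometry's own level? Start with the basis set: in electronic energy in the gas phase, the change from B3LYP-D3(BJ)/def2-SVP to B3LYP-D3(BJ)/def2-TZVP//B3LYP-D3(BJ)/def2-SVP raises the barrier, counted from the separated molecules, by 5.4 kcal/mol. Take the second functional next: in electronic energy in the gas phase, the change from B3LYP-D3(BJ)/def2-SVP to PBE0-D3(BJ)/def2-TZVP//B3LYP-D3(BJ)/def2-SVP raises the barrier, counted from the separated molecules, by 4.0 kcal/mol. And for the last of the three, in electronic energy in the gas phase, the change from B3LYP-D3(BJ)/def2-SVP to ωB97M-V/def2-TZVP//B3LYP-D3(BJ)/def2-SVP raises the barrier, counted from the separated molecules, by 5.7 kcal/mol.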